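Student: If I swap the hydrogen on the carbonyl carbon for a methyl group, what happens to the barrier of this fragmentation?

Let us read the structures as drawn. The hydrogen member is `C[CH:5](C)[CH2:9][CH:8](O)[CH:7]=O`, the methyl member `C[C:7](=O)[CH:8](O)[CH2:9][CH:5](C)C`. In both, C7 is the carbonyl carbon, C8 bears the hydroxyl group, C9 is a methylene, and C5 carries two methyl groups. Between reactant and products C5-C7 forms, while C8-C7 breaks and C5-C9 breaks. The products are the enol `C=CO` in both cases, beside `C[CH:5](C)[CH:7]=O` or `C[C:7](=O)[CH:5](C)C`. The four reacting atoms form a ring of four at the transition state. The group that varies sits directly on C7, an atom that gains one bond and gives up another.

What would one expect from the drawings alone? The forecaster reasoned that a methyl group on C7 would push electron density into the carbonyl group. It thought that this could ease positive character at C7, but that it would also make C7 a poorer partner for the incoming C5. The forecaster judged that the extra methyl group would take up room where C5 approaches. It reasoned as well that the ketone reactant should be somewhat better stabilised than the aldehyde. The forecaster concluded that these last factors would outweigh the electronic help and expected the hydrogen member to have the lower barrier. The gap should be small in its view, since it thought the added methyl group would take part in no changing bond.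

A word on conventions: unless something else is named, an energy here is an electronic energy at B3LYP-D3/TZVP in the gas phase, and a barrier is counted from the reactant as the data set optimised it on its own. The energies are the RGD1 data set's own, at B3LYP-D3/TZVP; the set assigned each saddle point to its reaction with a trained classifier and reports no path followed from any of them at a DFT level; bond orders and charges are ours, at B3LYP-D3(BJ)/def2-SVP on the data set's geometries. On which member comes out below: the blind forecast that the hydrogen member would have the lower barrier holds: the barrier in electronic energy at B3LYP-D3/TZVP in the gas phase (above the reactant as the data set optimised it on its own) for the methyl member, 92.6 kcal/mol, is higher than that for the hydrogen member, 88.4 kcal/mol. Put as a difference, the barrier in electronic energy at B3LYP-D3/TZVP in the gas phase (above the reactant as the data set optimised it on its own) of the methyl member lies 4.2 kcal/mol above that of the hydrogen member. As for its size, the blind forecast of 2.0 kcal/mol for the gap by which the hydrogen member would lie below the other, both barriers taken in electronic energy at B3LYP-D3/TZVP in the gas phase (above the reactant as the data set optimised it on its own), came out 2.2 kcal/mol too small.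

Now the two saddle points. For what follows, the bond orders are of Wiberg's kind, in the IAO basis and the charges are IAO charges, at B3LYP-D3(BJ)/def2-SVP on the data set's geometries. The methyl group stands on C7. The bond to ask about next is C8-C7, and the optimised structures say that C8-C7 at the transition state of the hydrogen member, 1.71 Å, is shorter than that bond at the transition state of the methyl member, 1.77 Å. For C7 itself, the charge on C7 at the transition state of the hydrogen member, 0.18 e, is more negative than that at the transition state of the methyl member, 0.32 e. Its new partner is C5, where the charge on C5 at the transition state of the methyl member, -0.13 e, is more negative than that at the transition state of the hydrogen member, -0.10 e. Elsewhere in the ring, the two members are about the same in the C5-C7 distance, the C5-C9 distance, the charge on C8 and the charge on C9, all at the transition state.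

Within each member one can compare the bonds. At the transition state of the hydrogen member, C5-C9 is further along than C5-C7, and C5-C9 is further along than C8-C7 at the transition state of the hydrogen member. Likewise, at the transition state of the methyl member, C5-C7 is less advanced than C5-C9, and at the transition state of the methyl member, C8-C7 is less advanced than C5-C9. On its position, the transition state is central in both members. Finally the product side: the reaction energy in electronic energy at B3LYP-D3/TZVP in the gas phase (between the molecules of the two sides, each as the data set optimised it on its own) for the hydrogen member, 21.4 kcal/mol, is lower than that for the methyl member, 22.7 kcal/mol.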